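`N[c:5]1[cH:1][n:3][cH:4][nH:2]1`

An amino group sits on C5 of the five-membered ring in `N[c:5]1[cH:1][n:3][cH:4][nH:2]1>>[H]/[N:2]=[C:5](\N)[CH:1]1[N:3]=[CH:4]1`, and the ring neighbours of C5 are N2, which carries a hydrogen, and C1, which also carries a hydrogen. The steps of one class all share one pattern of changing bonds between the same elements; in this step a carbon-carbon bond forms, an aromatic carbon-nitrogen bond breaks, two aromatic carbon-nitrogen bonds become double bonds, an aromatic carbon-carbon bond becomes a single bond and an aromatic carbon-nitrogen bond becomes a single bond; the members are steps that start from one molecule, taken from two public data sets and computed anew. For the class it counts which bonds change and which of them share an atom, nothing else in the molecule; no member has more than 9 non-hydrogen atoms. The reactant, `N[c:5]1[cH:1][n:3][cH:4][nH:2]1`, is an aminoimidazole. Its ring runs C5, C1, N3, C4, N2 and back to C5. C4 carries a hydrogen and stands between the two ring nitrogens, while N3 carries no hydrogen. All five ring atoms take part in the change. N2-C4 breaks, and this opens the five-membered ring. C4-C1 forms, a new bond between the two ring carbons on either side of N3. C5-C1 drops to a single bond. C1-N3 drops to a single bond. N2-C5 rises to a double bond. C4-N3 rises to a double bond. The product, `[H]/[N:2]=[C:5](\N)[CH:1]1[CH:4]=[N:3]1`, holds a new three-membered ring made of C1, N3 and C4. C1 now bears its hydrogen and C5 as a substituent on that ring. C5 bears the amino group and the doubly bonded N2, which makes an amidine group, and N2 stands at the open end with its hydrogen. The two barriers told here count from the minimum at the reactant end of the path; in this class one molecule passes through the saddle point; all at B3LYP-D3(BJ)/def2-SVP, geometries and harmonic frequencies too, as an ideal gas at 298.15 K and 1 atm. Zero-point energy, thermal enthalpy and entropy all change on the way up; the first two changes, and minus the temperature times the third, make the electronic barrier a free energy of activation. The electronic barrier of this step, 97.0 kcal/mol, becomes 93.5 kcal/mol in free energy: the correction amounts to -3.5 kcal/mol. Taken alone the entropy term amounts to -0.1 kcal/mol; with one molecule, translation is kept and rotation nearly so, and what changes is vibration. Over 51 counted steps of the class: a median correction of -4.2 kcal/mol, -5.1 kcal/mol to -3.2 kcal/mol for four in five; this step's correction lies inside that range. With only the electronic barrier of a further step in hand: take off 4.2 kcal/mol, keep 1.0 kcal/mol as margin; at least four of five counted steps lay inside. The rule's answer for this step is 92.8 kcal/mol, the calculated barrier 93.5 kcal/mol; they part by 0.7 kcal/mol: inside the margin.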